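In `C[C-:3](C)/[C:5](O)=[CH:2]\[NH+:4]=[CH2:7]` the carbon C3 carries two methyl groups and a formal negative charge. Its neighbour C5 bears a hydroxyl group and is drawn with a double bond to C2, a carbon with one hydrogen. C2 is joined to N4, which carries one hydrogen and a formal positive charge, and N4 is drawn with a double bond to the terminal methylene carbon C7.

What must happen to reach `C[C:3]1(C)[CH2:7][NH:4][CH:2]=[C:5]1O`? The two ends of the chain meet: C3-C7 forms, and the formal charges on C3 and N4 are gone in the product as drawn. C7-N4 drops to a single bond. The hydroxyl group stays on C5, the two methyl groups stay on C3.

Which atoms take part at the saddle point? They are C3, C5, C2, N4 and C7, and there the reacting atoms form a ring of five atoms. The saddle point and the minima on both sides of it were optimised at B3LYP-D3(BJ)/def2-SVP in the gas phase; the other levels are single points on those geometries.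

How high is the climb, and how does its value move when the level is changed? A convention comes before any energy: barriers are counted from the minimum at the reactant end of the path; unless something else is named they are given in electronic energy, in the gas phase, at B3LYP-D3(BJ)/def2-SVP.

What does the dispersion term contribute? The calculation gives a direct reply: at B3LYP-D3(BJ)/def2-SVP, in electronic energy, the D3(BJ) dispersion term moves the barrier, counted from the minimum at the reactant end of the path, by 0.6 kcal/mol, which counts as about the same.

What happens on the way to the next level? According to the calculation, going from B3LYP-D3(BJ)/def2-SVP to M06-2X/def2-TZVP//B3LYP-D3(BJ)/def2-SVP, in electronic energy in the gas phase, raises the barrier, counted from the minimum at the reactant end of the path, by 1.3 kcal/mol.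

And on the way to the remaining one? Here the calculation finds that going from B3LYP-D3(BJ)/def2-SVP to ωB97M-V/def2-TZVP//B3LYP-D3(BJ)/def2-SVP, in electronic energy in the gas phase, moves the barrier, counted from the minimum at the reactant end of the path, by 0.6 kcal/mol, which counts as about the same.

Where do the barriers themselves stand, taken in the same order of levels? The calculation finds that, on the geometries optimised at B3LYP-D3(BJ)/def2-SVP, the saddle point's and those of the minima on both sides, the barrier in electronic energy above the minimum at the reactant end of the path in the gas phase comes to 14.9 kcal/mol at B3LYP-D3(BJ)/def2-SVP, 15.5 kcal/mol at B3LYP/def2-SVP, 16.2 kcal/mol at M06-2X/def2-TZVP and 14.3 kcal/mol at ωB97M-V/def2-TZVP.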